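What can be read off the drawing before anything is computed? The trifluoromethyl member runs as `C1C[N+:5]([O-:3])=[CH:4]C1.C/[CH:9]=[CH:1]/C(F)(F)F>>C[C@@H:9]1[C@H:4]2CCC[N:5]2[O:3][C@H:1]1C(F)(F)F`, and the methyl member runs as `C1C[N+:5]([O-:3])=[CH:4]C1.C/[CH:9]=[CH:1]/C>>C[C@@H:9]1[C@H:4]2CCC[N:5]2[O:3][C@H:1]1C`. Both start from the same nitrone, `[O-:3][N+:5]1=[CH:4]CCC1`, a ring of five atoms. In that ring N5 carries O3 and is double-bonded to C4. Both alkenes carry a methyl group on C9. The group that varies stands on C1, the other alkene carbon: a methyl group in one member, a trifluoromethyl group in the other. Two bonds form, C4-C9 and O3-C1, and the new ring holds C4, N5, O3, C1 and C9. The varied group sits directly on an atom that gains a bond, and C9 is its neighbour.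

What should that one group do to the barrier? The forecaster reasoned that a nitrone with high-lying filled orbitals should pair best with an electron-poor alkene. With two donating groups on the alkene, the methyl member should be a poor match of two filled-orbital partners. The trifluoromethyl group was thought to bring the empty orbital of the alkene down toward the filled orbital of the nitrone. The forecaster concluded that the trifluoromethyl member would have the lower barrier by a clear gap.

Energies are given in electronic energy at ωB97M-V/def2-TZVP//B3LYP-D3(BJ)/def2-SVP in the gas phase and a barrier is counted from the separated molecules, unless something else is named. The blind forecast that the trifluoromethyl member would have the lower barrier holds: the barrier in electronic energy above the separated molecules at ωB97M-V/def2-TZVP//B3LYP-D3(BJ)/def2-SVP in the gas phase for the methyl member, 15.9 kcal/mol, is higher than that for the trifluoromethyl member, 12.7 kcal/mol. The size of the effect comes next: the barrier in electronic energy above the separated molecules at ωB97M-V/def2-TZVP//B3LYP-D3(BJ)/def2-SVP in the gas phase of the trifluoromethyl member lies 3.2 kcal/mol below that of the methyl member. The blind forecast of 3.0 kcal/mol for the gap by which the trifluoromethyl member would lie below the other, both barriers taken in electronic energy above the separated molecules at ωB97M-V/def2-TZVP//B3LYP-D3(BJ)/def2-SVP in the gas phase, came out 0.2 kcal/mol too small, which counts as a hit.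

Two barriers leave open what the structures at the top look like. What has to be known there? Start with the distances across the forming bonds. The trifluoromethyl member shows lengths of 2.09 Å for C4-C9 and 2.09 Å for O3-C1 at the transition state of the trifluoromethyl member. The methyl member shows lengths of 2.14 Å for C4-C9 and 2.10 Å for O3-C1 at the transition state of the methyl member.

The bond that closes on the varied group is O3-C1, and how far the two forming bonds have come is the companion question. By bond order is meant the Wiberg bond order in the IAO basis, at B3LYP-D3(BJ)/def2-SVP. The two members are about the same in the O3-C1 distance, the mean share of their change in bond order that the two forming bonds have made and the synchronicity, all at the transition state.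

The next bond to ask about is C4-C9, the one at the neighbour of the group. C4-C9 at the transition state of the trifluoromethyl member, 2.09 Å, is shorter than that bond at the transition state of the methyl member, 2.14 Å.

Where does each step end? The reaction energy in electronic energy between the separate, relaxed molecules of the two sides at ωB97M-V/def2-TZVP//B3LYP-D3(BJ)/def2-SVP in the gas phase for the methyl member, -34.5 kcal/mol, is lower than that for the trifluoromethyl member, -32.9 kcal/mol.

Does the order of the two barriers hang on the method? The barrier in electronic energy above the separated molecules at B3LYP-D3(BJ)/def2-SVP in the gas phase for the methyl member, 10.7 kcal/mol, is higher than that for the trifluoromethyl member, 6.5 kcal/mol.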